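The forecaster could see the two structures and the bonds that change, and it could see no number of the calculation. What can anyone read from the drawing alone? Here is the step as drawn: `Brc1ccc(-[c:4]2[n:3][n:2][cH:6][n:5][n:8]2)cc1.CO[C:7]#[CH:11]>>CO[C:7]1=[CH:11][C@H:6]2[N:2]=[N:3][C@:4]1(c1ccc(Br)cc1)[N:8]=[N:5]2`.

As drawn, from left to right, this step is a Diels-Alder reaction of an azine with an alkyne.

Partner A is `Brc1ccc(-[c:4]2[n:3][n:2][cH:6][n:5][n:8]2)cc1`, which bears N2, N3, C4, N5, C6 and N8, and partner B is `[CH:11]#[C:7]OC`, which bears C7 and C11. The six-membered ring of partner A holds C4, which bears the bromophenyl group, opposite C6, which bears hydrogen. Partner B carries the methoxy group on C7, and C11 is its terminal carbon. Two bonds form, C4-C7 and C6-C11. The drawn product has N3-N2 and N8-N5 as double bonds, and C7-C11 drops from a triple to a double bond.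

What could be argued from this much? The forecaster reasoned that the four ring nitrogens would make partner A electron-poor and that the methoxy group would make partner B electron-rich. It reasoned that the methoxy group would push electron density onto C11 and leave positive character on C7. It judged C6 the more accessible and more electrophilic ring carbon. The forecaster thought the bromophenyl group on C4 would spread the developing charge. The forecaster concluded that C6-C11 should be the shorter of the two forming bonds at the transition state and C4-C7 the longer. The forecaster reasoned that a reactive ring and a good donor partner should keep the barrier moderate, and that an alkyne should keep it from being very low. The forecaster expected an early transition state with both forming bonds still long.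

What must be established before any of this can be tested? There has to be a saddle point that joins the two sides. The path runs in one stage, and the saddle point has a single imaginary frequency of 495i cm-1.

How long are the forming bonds there? The optimised structure has C4-C7 measuring 2.35 Å at the transition state; the forecast of 2.55 Å for C4-C7 came out 0.20 Å too long. The other forming bond shows C6-C11 measuring 2.06 Å; the forecast of 2.15 Å for C6-C11 came out 0.09 Å too long, which counts as a hit. For scale, the path ends with C4-C7 measuring 1.50 Å at the product end of the path and C6-C11 measuring 1.49 Å.

Lengths alone leave open how far the bonding has moved, so a second measure is needed. By bond order is meant the Wiberg bond order in the IAO basis, by charge the IAO charge, at B3LYP-D3(BJ)/def2-SVP. The saddle point shows a C4-C7 bond order of 0.23 at the transition state and a C6-C11 bond order of 0.38. Inside the ring it has an N8-N5 bond order of 1.60 and a C4-N8 bond order of 1.24. Between the two carbons of partner B stands a C7-C11 bond order of 2.34. C4-C7 has covered 23% of the way to its product bond order, and C6-C11 has covered 36% of the way to its product bond order. On average the two forming bonds stand at 30% of their change in bond order. The blind forecast that the transition state would be early holds: the transition state is early.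

How much charge has moved between the partners at this point? Partner B has given up 0.09 e of charge at the transition state, and partner A has taken up 0.09 e of charge at the transition state. Between the separated partners, the gap from the HOMO of partner A to the LUMO of partner B at B3LYP-D3(BJ)/def2-SVP, 7.9 eV, is larger than the gap from the HOMO of partner B to the LUMO of partner A at B3LYP-D3(BJ)/def2-SVP, 3.5 eV.

What does it cost to reach this geometry, and what comes back? The level is ωB97M-V/def2-TZVP//B3LYP-D3(BJ)/def2-SVP in the gas phase, the energies are given in electronic energy and a barrier is counted from the separated molecules, unless something else is named. The price on the ring side is 16.9 kcal/mol of electronic energy to distort partner A into its transition-state shape at B3LYP-D3(BJ)/def2-SVP in the gas phase. On the other side stands 11.8 kcal/mol of electronic energy to distort partner B into its transition-state shape at B3LYP-D3(BJ)/def2-SVP in the gas phase. Against these the calculation sets an electronic interaction energy of -15.6 kcal/mol between the two distorted partners at the transition state at B3LYP-D3(BJ)/def2-SVP in the gas phase. Across the whole step it has a reaction energy of -45.7 kcal/mol in electronic energy between the separate, relaxed molecules of the two sides at ωB97M-V/def2-TZVP//B3LYP-D3(BJ)/def2-SVP in the gas phase.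

One question remains: how high is the barrier itself, and how much does that answer depend on the method? Level after level on the same structures (the saddle point and the minima on both sides, from B3LYP-D3(BJ)/def2-SVP), the barrier in electronic energy above the separated molecules in the gas phase reads 13.0 kcal/mol at B3LYP-D3(BJ)/def2-SVP, 11.5 kcal/mol at B3LYP-D3(BJ)/6-31G(d), 17.8 kcal/mol at M06-2X/def2-TZVP, 10.1 kcal/mol at PBE0-D3(BJ)/def2-SVP and 17.1 kcal/mol at ωB97M-V/def2-TZVP. The blind forecast of 17.0 kcal/mol for the barrier in electronic energy above the separated molecules at ωB97M-V/def2-TZVP//B3LYP-D3(BJ)/def2-SVP in the gas phase came out 0.1 kcal/mol too low, which counts as a hit.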